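`N#Cc1cccc([C@@H:8]2[CH:3]=[CH:6][O:5]2)c1`

A benzene ring bearing a cyano group meta to its point of attachment sits on the reacting carbon C8 in the step `N#Cc1cccc([C@@H:8]2[CH:3]=[CH:6][O:5]2)c1>>N#Cc1cccc(/[CH:8]=[CH:3]\[CH:6]=[O:5])c1`. As drawn, from left to right, this step is a four-electron ring opening of a 2H-oxete. The reactant contains a four-membered ring. Its atoms are O5, C6, C3 and C8, with a double bond between C3 and C6. C8 is the one saturated carbon of this ring and a stereocentre as drawn; its four substituents are the aryl ring, a hydrogen atom, C3 and O5. O5 is the one heteroatom of the ring, bonded to C6 and C8. C3 and C6 each carry one hydrogen atom. The product is an open-chain unsaturated aldehyde, in which C6 is the formyl carbon, O5 is the carbonyl oxygen, and C3 and C8 are the two alkene carbons. The O5-C8 bond breaks, and no bond joins two atoms that were unbonded in the reactant. C3-C8 rises to a double bond, C6-C3 drops to a single bond, and O5-C6 rises to a double bond. The aryl ring on C8 and the formyl group on C3 stand cis across the alkene as drawn, and C8 is no longer a stereocentre. By reaction energy is meant the difference between the reactant and the product, each at its lowest located minimum; the energies are electronic, in the gas phase; both levels are run on one set of geometries, from B3LYP-D3(BJ)/def2-SVP. The reaction energy of this step is -30.1 kcal/mol at B3LYP-D3(BJ)/def2-SVP, -29.6 kcal/mol at B3LYP-D3(BJ)/def2-TZVP; the shift is +0.5 kcal/mol. In this class, with 319 steps counted, the shift has its median at -0.9 kcal/mol; -1.8 kcal/mol to -0.1 kcal/mol holds eight of ten; this step is among those counted and lies over that span. As to a further step of the class, its reaction energy at B3LYP-D3(BJ)/def2-SVP less 0.9 kcal/mol stands for the one at B3LYP-D3(BJ)/def2-TZVP; the margin is 0.9 kcal/mol (how far the span above reaches from its median); the margin tells how well the one level can stand in for the other in this class, not how accurate either is. Worked on this step, -30.1 kcal/mol less 0.9 kcal/mol makes -31.0 kcal/mol; the value computed at B3LYP-D3(BJ)/def2-TZVP is -29.6 kcal/mol, a gap of 1.4 kcal/mol, outside the margin. On the same geometries the more reliable ωB97M-V/def2-TZVP gives this step a reaction energy of -22.1 kcal/mol.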